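`c1cc[c:1]2[c:6](c1)[C@H:5](c1ncco1)[CH2:7]2`

Start with the bonds that have to be made and broken, and you have four to watch: C7-C5, C7-C1, C6-C5 and C6-C1 in `c1cc[c:1]2[c:6](c1)[C@H:5](c1ncco1)[CH2:7]2>>c1cc[c:1](=[CH2:7])/[c:6](=[CH:5]/c2ncco2)c1`. As drawn, from left to right, this step is an electrocyclic ring opening of a cyclobutene.

What are you looking at on the left? You have a benzene ring in which the neighbouring carbons C1 and C6 are also part of a four-membered ring, made up of C1, C6, C5 and C7. The other four carbons of the benzene ring carry one hydrogen each and have no labels. C7 is a methylene carbon, bonded to C1 and C5. And C5? It is bonded to C6 and C7, and it bears one hydrogen and an oxazole ring. That oxazole ring is attached through its carbon between the ring oxygen and the ring nitrogen. With four different neighbours, C5 is a stereocentre, and the reactant is drawn with one defined configuration.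

Which bond opens the four-membered ring? C7-C5 breaks. Now look at the bond that the two ring carbons share: C6-C1 drops to a single bond. What is new in the product? C7-C1 rises to a double bond, which leaves C7 as a methylene end on C1. C6-C5 rises to a double bond, drawn with a defined geometry, and C5 keeps its hydrogen and the oxazole ring. The six-membered ring stays closed, and you now find two double bonds among its four unlabelled carbons. No bond of the oxazole ring changes.

Geometries from B3LYP-D3(BJ)/def2-SVP; on them electronic energies in the gas phase, barriers from the reactant at its lowest located minimum. +8.2 kcal/mol: by so much this step's barrier moves from B3LYP-D3(BJ)/def2-SVP, 32.7 kcal/mol, to ωB97M-V/def2-TZVP, 40.9 kcal/mol. Eight of ten of the 208 steps of its class computed alike show a move between +1.7 kcal/mol and +4.7 kcal/mol, with a median of +3.4 kcal/mol: this step lies over the upper end of that span. Add the class's median to a barrier at B3LYP-D3(BJ)/def2-SVP: in eight of ten or more of these steps the sum lay within 1.7 kcal/mol of the barrier at ωB97M-V/def2-TZVP; on a next step of the class allow for as much. For this step the sum is 36.1 kcal/mol and the barrier at ωB97M-V/def2-TZVP 40.9 kcal/mol: 4.8 kcal/mol apart, outside the allowance.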